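`C[C:7]1=[CH:1][C@H:3](Oc2ccccc2)[O:6]1>>C[C:7](/[CH:1]=[CH:3]/Oc1ccccc1)=[O:6]`

`C[C:7]1=[CH:1][C@@H:3](c2ccncc2)[O:6]1>>C[C:7](/[CH:1]=[CH:3]/c1ccncc1)=[O:6]`

Read from left to right, both reactions drawn here are of one class: each is a four-electron ring opening of a 2H-oxete.

What stays the same in the phenoxy member and the 4-pyridyl member is the ring: four-membered, of three carbons and one oxygen, with one carbon-carbon double bond and a methyl group on one end of that double bond. In the labels of the drawing, the ring oxygen O6 is bonded to C7 and C3. C7 carries the methyl group and is double-bonded to C1, and C1 bears one hydrogen and is bonded to C3. In each reaction O6-C3 breaks and the ring opens; no new bond forms between atoms that were apart. As drawn, O6-C7 rises to a double bond, C1-C3 rises to a double bond, and C7-C1 drops to a single bond. The one group that is changed stands on C3, an atom that loses a bond. The phenoxy member has a phenyl ring joined through an oxygen atom there; the 4-pyridyl member has a pyridine ring joined directly through the ring carbon opposite its nitrogen. Each product is an open-chain methyl ketone with O6 as its carbonyl oxygen, and its C1-C3 double bond is drawn trans, with the changed group still on C3.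

Both members' barriers are counted from the reactant at its lowest located minimum; the level and the medium stay the same throughout: B3LYP-D3(BJ)/def2-SVP, in the gas phase; gaps of 1.0 kcal/mol or less are left uncalled; the geometries come from B3LYP-D3(BJ)/def2-SVP for both kinds of energy, the harmonic frequencies from the same level; the free energies are for 298.15 K, each molecule taken as an ideal gas at 1 atm.

The phenoxy member comes to a barrier of 13.5 kcal/mol in electronic energy, the 4-pyridyl member to one of 19.9 kcal/mol: the two lie 6.4 kcal/mol apart, and the phenoxy member has the lower barrier.

In free energy the calculation gives 12.0 kcal/mol for the phenoxy member and 18.6 kcal/mol for the 4-pyridyl member; the gap is 6.6 kcal/mol, and the lower barrier is the phenoxy member's.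

The change from electronic energy to free energy moves the phenoxy member's barrier by -1.5 kcal/mol and the 4-pyridyl member's by -1.3 kcal/mol; taken as the 4-pyridyl member's barrier less the phenoxy member's, the gap is +6.4 kcal/mol in electronic energy and +6.6 kcal/mol in free energy, a move of 0.2 kcal/mol.

Across 368 counted pairs of 264 reactions in this class, the sizes of the moves have these medians: 1.9 kcal/mol for a barrier, 0.4 kcal/mol for a gap; for eight of ten gaps the move is 1.0 kcal/mol or less; of the 296 pairs whose gap is called in electronic energy, the order in free energy is the same in 282, the reverse in none and too close to call in 14; this pair is among those counted.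

If a further pair of this class is in question, the gap in electronic energy stands for the gap in free energy, give or take 1.0 kcal/mol in eight cases of ten; a barrier by itself moves by 1.9 kcal/mol in the median, at least twice as far as a gap (0.4 kcal/mol); these numbers leave aside how near the harmonic treatment comes to the truth.

This pair's gap moves by 0.2 kcal/mol, within the allowance of 1.0 kcal/mol; the phenoxy member has the lower barrier in electronic energy and in free energy alike: the order holds.

How often such an estimate holds was counted on some computed cases of the class; for further cases it may hold less often.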